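What lay before the forecaster was a pair of drawn structures, the bonds that change, and the method to be used. No energy, no length and no bond order of the calculation was in view.

Which molecules meet? Partner A is `C=CC[N+:3](=[CH2:5])[O-:8]`, which bears N3, C5 and O8, and partner B is `[CH:1]#[C:9]SC`, which bears C1 and C9. In partner A the nitrogen N3 carries an allyl group, a formal positive charge and a double bond to the unsubstituted methylene carbon C5, while O8 carries the formal negative charge. In partner B the methylthio group stands on C9, and C1 bears only a hydrogen. C5-C9 forms and O8-C1 forms, so a ring closes. The product `C=CCN1CC(SC)=CO1` is a five-membered ring in which the sulfur-bearing carbon is joined to the methylene carbon and the other alkene carbon is joined to oxygen.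

How high would the climb be? The forecaster reasoned that the sulfur group pushes electron density toward the remote alkyne carbon. It reasoned that the oxygen end of the dipole is the electron-rich one and that the carbon end is the electrophilic one. The better orbital pairing, the forecaster thought, would join the remote alkyne carbon to the dipole carbon, which it judged to be the opposite of the pairing drawn. The forecaster expected the barrier to stand somewhat above that of an unperturbed case of this kind. It also expected the small dipole to keep the path accessible.

What would the saddle point look like? The forecaster expected both new bonds to be still long there, and it expected the oxygen-carbon contact to be the shorter of the two. The bending of the linear alkyne should cost something, the forecaster thought, but its committed guess was that the transition state would be early.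

Now the geometry. At the optimised saddle point the reacting atoms form a ring of five atoms, and the vibrational analysis shows a single imaginary frequency of 396i cm-1. The carbon-carbon contact appears as C5-C9 at 2.25 Å at the transition state. The forecast of 2.30 Å for C5-C9 was 0.05 Å too long, which counts as a hit. For scale, the same pair of atoms ends as C5-C9 at 1.51 Å at the product end of the path.

The second contact comes next: the structure has O8-C1 at 2.06 Å at the transition state. On this distance, the forecast of 2.12 Å for O8-C1 was 0.06 Å too long, which counts as a hit.

How far have the bonds come? A convention is needed for that: by bond order is meant the Wiberg bond order in the IAO basis, by charge the IAO charge, at B3LYP-D3(BJ)/def2-SVP. With it, the bond order of C5-C9 at the transition state, 0.31, and that of O8-C1, 0.34, are about the same. Counted as progress, on average the two forming bonds stand at 31% of their change in bond order at the transition state. As to where the saddle point lies on the path, the blind forecast that the transition state would be early holds: the transition state is early.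

What does reaching this shape cost each molecule? The electronic distortion energy of partner A at B3LYP-D3(BJ)/def2-SVP in the gas phase, 10.9 kcal/mol, is larger than that of partner B, 9.5 kcal/mol. Against these costs stands an electronic interaction energy of -14.7 kcal/mol between the two distorted partners at the transition state at B3LYP-D3(BJ)/def2-SVP in the gas phase.

There remains the height itself. For the energies, the level is ωB97M-V/def2-TZVP//B3LYP-D3(BJ)/def2-SVP in the gas phase and the energies are given in electronic energy, unless something else is named; a barrier is counted from the complex of the two partners. The cycloaddition closes with a reaction energy of -45.5 kcal/mol in electronic energy between the minima at the two ends of the path at ωB97M-V/def2-TZVP//B3LYP-D3(BJ)/def2-SVP in the gas phase. The climb to the saddle point comes out as a barrier of 15.1 kcal/mol in electronic energy above the complex of the two partners at ωB97M-V/def2-TZVP//B3LYP-D3(BJ)/def2-SVP in the gas phase. The blind forecast of 15.5 kcal/mol for the barrier in electronic energy above the complex of the two partners at ωB97M-V/def2-TZVP//B3LYP-D3(BJ)/def2-SVP in the gas phase was 0.4 kcal/mol too high, which counts as a hit.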